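Let us start with what stands on the board. The larger molecule, `[H]/[N:9]=[C:5]1/C(=O)C(=O)/[C:3]1=[N:2]\[H]`, is a ring of four carbons. Two neighbouring ring carbons each carry a carbonyl oxygen; the other two, C3 and C5, each carry an imine nitrogen, N2 on C3 and N9 on C5, and each nitrogen bears one hydrogen. The second molecule is dihydrogen, `[H][H]`, with the atoms Ha and Hb. The product is `O=c1c(=O)[c:3]([NH2:2])[c:5]1[NH2:9]`, in which both nitrogens have become amino groups.

We read the changes off the drawings. N9-Hb forms and N2-Ha forms, while Ha-Hb breaks. C3-N2 drops to a single bond, C5-N9 drops to a single bond, and C5-C3 rises to a double bond. The reacting atoms N2, C3, C5, N9, Hb and Ha close a ring of six atoms at the transition state.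

What would one say from the structures alone? The forecaster reasoned that dihydrogen spans the two ends of the chain from N2 to N9 and that the electrons move round in one ring. It mistakenly thought that nothing distinguishes N2 from N9 (in fact the N2 imine is drawn as Z and the N9 imine as E), and so that the two new bonds to nitrogen should form in the same motion. The forecaster argued that the product's delocalised ring should pull the barrier down somewhat, but that breaking the strong bond of dihydrogen would still cost a great deal. With one strong bond to break and two to make, the forecaster expected a saddle point in the middle of the path. It thought that there would be no intermediate and no hidden second stage.

Now we walk along the path, and we need two conventions. On the energies: unless something else is named, an energy here is an electronic energy at B3LYP-D3(BJ)/def2-SVP in the gas phase, and a barrier is counted from the complex of the two partners. On the bonds: the bond orders are of Wiberg's kind, in the IAO basis.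

We look at where dihydrogen stands relative to the two nitrogens near the reactant end: at 4% of the stretch of the path in which the bonds change the electronic energy at B3LYP-D3(BJ)/def2-SVP in the gas phase is 11.7 kcal/mol above the complex of the two partners, with N9-Hb at 2.22 Å (bond order 0.03), N2-Ha at 1.93 Å (0.07), Ha-Hb at 0.79 Å (0.91).

Next we go to the top and look at the same three bonds. There, at 56% of that stretch the energy is 24.1 kcal/mol, with N9-Hb at 1.70 Å (bond order 0.26), N2-Ha at 1.52 Å (0.32), Ha-Hb at 0.91 Å (0.59). The climb comes out as a barrier of 24.1 kcal/mol in electronic energy above the complex of the two partners at B3LYP-D3(BJ)/def2-SVP in the gas phase. On the same geometries, the second functional yields a barrier of 32.9 kcal/mol in electronic energy above the complex of the two partners at ωB97M-V/def2-TZVP//B3LYP-D3(BJ)/def2-SVP in the gas phase. As for the height, the blind forecast of 42.0 kcal/mol for the barrier in electronic energy above the complex of the two partners at B3LYP-D3(BJ)/def2-SVP in the gas phase was 17.9 kcal/mol too high.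

Where on the path does this top lie, judged by the bonds? The blind forecast that the transition state would be central does not hold: judged by how far the bond changes have come, the transition state is early.

Do the two bonds to nitrogen change as a pair? Regarding the sequence, the forecast that the two bonds would change together along the path is one that the numbers lean against: they put N2-Ha ahead of N9-Hb, though not by enough on every measure for a firm call.

That leaves the profile as a whole: the forecast that the path would run in one stage holds: the path has a single stage.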